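`O=[C:5]1[CH:1]=[C:2](C(F)(F)F)[C@H:7]1C1OCCO1`

Look at the four-membered ring as drawn, and begin with what is attached to it. C5 carries the carbonyl oxygen. C7, bonded to C5, carries one hydrogen and a five-membered ring with two oxygen atoms. C2, the other ring neighbour of C7, bears the trifluoromethyl group, and C1, which joins C2 to C5, bears a hydrogen.

Here is the step: `O=[C:5]1[CH:1]=[C:2](C(F)(F)F)[C@H:7]1C1OCCO1>>O=[C:5]=[CH:1]/[C:2](C(F)(F)F)=[CH:7]/C1OCCO1`. What happens to the ring? C5-C7 breaks, and the four-membered ring is gone. C5-C1 rises to a double bond, C2-C7 rises to a double bond, and C1-C2 drops to a single bond. Read the right-hand side and you find C5 joined to its oxygen and to C1 by two double bonds.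

As drawn, from left to right, this step is an electrocyclic ring opening of a cyclobutenone to a vinylketene.

So what can you ask about this step? How high is its barrier? From which minimum do you count it? And what becomes of the number when the level changes? Keep these three questions in front of you.

To put a number on anything, you need a convention: unless something else is named, an energy here is an electronic energy at ωB97M-V/def2-TZVP on geometries from B3LYP-D3(BJ)/def2-SVP in the gas phase and a barrier is counted from the reactant at its lowest located minimum. So how high is it? The calculation gives a barrier that comes to 29.4 kcal/mol in electronic energy above the reactant at its lowest located minimum at ωB97M-V/def2-TZVP//B3LYP-D3(BJ)/def2-SVP in the gas phase.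

That is one figure for this saddle point. Can the count start somewhere else? It can. Start at the end of the path itself, and you find a barrier that comes to 29.0 kcal/mol in electronic energy above the minimum at the reactant end of the path at ωB97M-V/def2-TZVP//B3LYP-D3(BJ)/def2-SVP in the gas phase.

What about the level? Keep the geometries as they stand and change the method behind the energy.

One set of structures, the saddle point and the minima on both sides as optimised at B3LYP-D3(BJ)/def2-SVP, gives a barrier in electronic energy above the reactant at its lowest located minimum in the gas phase of 26.8 kcal/mol at B3LYP-D3(BJ)/def2-SVP, 25.1 kcal/mol at B3LYP-D3(BJ)/def2-TZVP, 29.8 kcal/mol at ωB97X-D/def2-TZVP and 29.4 kcal/mol at ωB97M-V/def2-TZVP.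

Now hold two of these against the level that produced the geometries. Set against B3LYP-D3(BJ)/def2-SVP, B3LYP-D3(BJ)/def2-TZVP//B3LYP-D3(BJ)/def2-SVP lowers the barrier, counted from the reactant at its lowest located minimum, by 1.7 kcal/mol; both barriers are in electronic energy in the gas phase. Then, set against B3LYP-D3(BJ)/def2-SVP, ωB97X-D/def2-TZVP//B3LYP-D3(BJ)/def2-SVP raises the barrier, counted from the reactant at its lowest located minimum, by 3.0 kcal/mol; both barriers are in electronic energy in the gas phase.

Where does the step lead? It has a reaction energy of 0.8 kcal/mol in electronic energy between the minima at the two ends of the path at B3LYP-D3(BJ)/def2-SVP in the gas phase. It also has a reaction energy of 2.3 kcal/mol in electronic energy between the minima at the two ends of the path at ωB97M-V/def2-TZVP//B3LYP-D3(BJ)/def2-SVP in the gas phase.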